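`CO[C:6](=[CH2:8])[C:4](OC)=[CH2:3].CC[CH:2]=[S:7]`

The ring to watch at the saddle point of this step holds six atoms, C3, C4, C6, C8, C2 and S7, and the step is drawn as `CO[C:6](=[CH2:8])[C:4](OC)=[CH2:3].CC[CH:2]=[S:7]>>CC[C@H:2]1[CH2:8][C:6](OC)=[C:4](OC)[CH2:3][S:7]1`. The step drawn here, read from left to right, is a hetero-Diels-Alder reaction of a diene with a thiocarbonyl compound.

Read it the way you read any scheme before ordering reagents. The chain C3, C4, C6, C8 carries a methoxy group on each of its two inner carbons, C4 and C6. The partner brings C2, which bears the ethyl group, and S7. Two bonds form: C8-C2 closes at one end of the chain and C3-S7 closes at the other. C2-S7 drops to a single bond, C8-C6 drops to a single bond and C4-C3 drops to a single bond, while C6-C4 rises to a double bond. The saddle point is exo, with ethyl as the reference group.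

The saddle point and the minima on both sides were optimised at B3LYP-D3(BJ)/def2-SVP, and every other level here is a single point on those geometries. How high is the barrier at each level? What does each level give for the whole step? And how far does each single point stand from the geometry's own level?

Here the level is B3LYP-D3(BJ)/def2-SVP in the gas phase, energies are told in electronic energy and a barrier is measured from the separated molecules, save where something else is named. For the climb to the saddle point, the calculation gives a 7.7 kcal/mol barrier at B3LYP-D3(BJ)/def2-SVP in the gas phase, in electronic energy, above the separated molecules. The first single point has a 16.1 kcal/mol barrier at B3LYP/6-31G(d)//B3LYP-D3(BJ)/def2-SVP in the gas phase, in electronic energy, above the separated molecules. The second brings an 11.3 kcal/mol barrier at M06-2X/6-31G(d)//B3LYP-D3(BJ)/def2-SVP in the gas phase, in electronic energy, above the separated molecules. The third yields a 15.3 kcal/mol barrier at ωB97X-D/def2-TZVP//B3LYP-D3(BJ)/def2-SVP in the gas phase, in electronic energy, above the separated molecules.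

Now the far end of the step. The product `CC[C@H]1CC(OC)=C(OC)CS1` is a six-membered ring with one sulfur and five carbons, and its double bond joins the two carbons that carry methoxy groups. Its formation from the two starting molecules comes with a -32.0 kcal/mol reaction energy at B3LYP-D3(BJ)/def2-SVP in the gas phase, in electronic energy, between the separate, relaxed molecules of the two sides. The first single point has a -23.3 kcal/mol reaction energy at B3LYP/6-31G(d)//B3LYP-D3(BJ)/def2-SVP in the gas phase, in electronic energy, between the separate, relaxed molecules of the two sides. The second brings a -36.1 kcal/mol reaction energy at M06-2X/6-31G(d)//B3LYP-D3(BJ)/def2-SVP in the gas phase, in electronic energy, between the separate, relaxed molecules of the two sides. The third yields a -32.0 kcal/mol reaction energy at ωB97X-D/def2-TZVP//B3LYP-D3(BJ)/def2-SVP in the gas phase, in electronic energy, between the separate, relaxed molecules of the two sides.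

That leaves the distance between each single point and the geometry's own barrier, level by level.

Set against B3LYP-D3(BJ)/def2-SVP, B3LYP/6-31G(d)//B3LYP-D3(BJ)/def2-SVP raises the barrier, counted from the separated molecules, by 8.4 kcal/mol; both barriers are in electronic energy in the gas phase. Next, set against B3LYP-D3(BJ)/def2-SVP, M06-2X/6-31G(d)//B3LYP-D3(BJ)/def2-SVP raises the barrier, counted from the separated molecules, by 3.6 kcal/mol; both barriers are in electronic energy in the gas phase. Finally, set against B3LYP-D3(BJ)/def2-SVP, ωB97X-D/def2-TZVP//B3LYP-D3(BJ)/def2-SVP raises the barrier, counted from the separated molecules, by 7.6 kcal/mol; both barriers are in electronic energy in the gas phase.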